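Two molecules meet in `COC[N:4]=[N+:1]=[N-:6].CC(C)N(C)[C:2]#[N:3]>>COC[n:4]1[n:1][n:6][n:3][c:2]1N(C)C(C)C`. In the azide, N4 carries a methoxymethyl group, N1 links N4 to N6 with a formal positive charge, and N6 is the terminal nitrogen with a formal negative charge. In the nitrile partner, C2 carries an amino nitrogen with a methyl and an isopropyl group, and N3 is the terminal nitrogen of the cyano group.

Which bonds must form? The new bonds are N4-C2 and N6-N3, and the product holds a ring of five atoms: four nitrogens and one carbon. As drawn, from left to right, this step is a 1,3-dipolar cycloaddition of an organic azide to a cyano group.

How high is the barrier of this step, and what happens to that height when the kind of energy changes? The starting convention comes first: the level is ωB97M-V/def2-TZVP//B3LYP-D3(BJ)/def2-SVP in the gas phase, the energies are given in electronic energy and a barrier is counted from the separated molecules, unless something else is named. The calculation finds a barrier that comes to 24.4 kcal/mol in electronic energy above the separated molecules at ωB97M-V/def2-TZVP//B3LYP-D3(BJ)/def2-SVP in the gas phase.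

What does zero-point energy do to that height? With it counted, the same saddle point has a barrier that comes to 25.5 kcal/mol in electronic energy with zero-point energy above the separated molecules at ωB97M-V/def2-TZVP//B3LYP-D3(BJ)/def2-SVP in the gas phase.

And enthalpy? The step has a barrier that comes to 24.8 kcal/mol in enthalpy above the separated molecules at ωB97M-V/def2-TZVP//B3LYP-D3(BJ)/def2-SVP in the gas phase. Set beside the bare electronic energy, the barrier, counted from the separated molecules, moves by 0.4 kcal/mol when enthalpy takes the place of electronic energy at B3LYP-D3(BJ)/def2-SVP in the gas phase: the two values count as about the same.

What does free energy give, with every vibration harmonic? The step has a barrier that comes to 39.2 kcal/mol in free energy (harmonic, 1 atm) above the separated molecules at ωB97M-V/def2-TZVP//B3LYP-D3(BJ)/def2-SVP in the gas phase. The barrier, counted from the separated molecules, rises by 14.8 kcal/mol when free energy (harmonic, 1 atm) takes the place of electronic energy at B3LYP-D3(BJ)/def2-SVP in the gas phase.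

How do the soft vibrations enter? The treatment of low modes after Grimme places the entropy of each vibration between that of a harmonic oscillator and that of a free rotor, the softer the vibration, the closer to the rotor, while zero-point energy and enthalpy stay harmonic. Treated this way, the saddle point has a barrier that comes to 39.6 kcal/mol in free energy (low modes after Grimme, 1 atm) above the separated molecules at ωB97M-V/def2-TZVP//B3LYP-D3(BJ)/def2-SVP in the gas phase.

What remains is the standard state. With harmonic vibrations, the other standard state brings a barrier that comes to 37.3 kcal/mol in free energy (harmonic, 1 M) above the separated molecules at ωB97M-V/def2-TZVP//B3LYP-D3(BJ)/def2-SVP in the gas phase. With low modes after Grimme, it brings a barrier that comes to 37.7 kcal/mol in free energy (low modes after Grimme, 1 M) above the separated molecules at ωB97M-V/def2-TZVP//B3LYP-D3(BJ)/def2-SVP in the gas phase.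

Where does the step lead? The step has a -26.9 kcal/mol reaction energy in electronic energy between the minima at the two ends of the path at ωB97M-V/def2-TZVP//B3LYP-D3(BJ)/def2-SVP in the gas phase. The same step has a -23.8 kcal/mol reaction energy in electronic energy between the minima at the two ends of the path at B3LYP-D3(BJ)/def2-SVP in the gas phase.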